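`Cl[C:3]([CH:8]=[C:2]=[O:9])=[O:6].c1csc([CH:10]=[O:4])c1`

The bonds to be made are O6-C10 and C2-O4, read off the reaction as drawn: `Cl[C:3]([CH:8]=[C:2]=[O:9])=[O:6].c1csc([CH:10]=[O:4])c1>>Cl[C:3]1=[CH:8][C:2](=[O:9])[O:4][C@H:10](c2cccs2)[O:6]1`. The step drawn here, read from left to right, is a [4+2] cycloaddition of an alpha-oxoketene with a carbonyl compound to a 1,3-dioxin-4-one. The ketene `[O:9]=[C:2]=[CH:8][C:3](=[O:6])Cl` is a chain of three carbons: C2 is double-bonded to O9 and to C8, C8 carries one hydrogen, and C3 is an acid chloride carbon that bears chlorine and is double-bonded to O6. The partner `[O:4]=[CH:10]c1cccs1` is an aldehyde: its carbon C10 carries one hydrogen, is double-bonded to O4 and is attached to a thiophene ring at the ring carbon next to sulfur. The product `[O:9]=[C:2]1[CH:8]=[C:3](Cl)[O:6][C@@H:10](c2cccs2)[O:4]1` is a six-membered ring holding two oxygen atoms and one double bond. In it, O6 joins C3 to C10, and O4 joins C10 to C2. No pair of atoms bonded on the reactant side is separated on the product side. O6-C3 drops to a single bond, C8-C2 drops to a single bond, and C10-O4 drops to a single bond, while C3-C8 rises to a double bond. Beside its two ring oxygens, C10 bears hydrogen and the thiophene ring, and it is a stereocentre drawn in one configuration. C3 bears chlorine, C8 bears hydrogen, and C2 is a carbonyl carbon with O9 outside the ring. The two levels differ in how the energy is computed, not in the structures: the geometries are those of B3LYP-D3(BJ)/def2-SVP; all energies are electronic energies in the gas phase; by reaction energy is meant the difference between the separate, relaxed molecules of the two sides. This step's reaction energy is -8.8 kcal/mol at B3LYP/def2-SVP and -13.9 kcal/mol at B3LYP-D3(BJ)/def2-SVP: the reaction energy shifts by -5.1 kcal/mol. Among the 473 steps counted for this class, the median shift is -6.1 kcal/mol, with eight of ten between -7.6 kcal/mol and -4.3 kcal/mol; this step is among those counted and lies inside that span. On a further step of the class, the reaction energy at B3LYP-D3(BJ)/def2-SVP is estimated as the one at B3LYP/def2-SVP less 6.1 kcal/mol, give or take 1.8 kcal/mol, as far as that span reaches from the median; the margin tells how well the one level can stand in for the other in this class, not how accurate either is. Worked on this step, -8.8 kcal/mol less 6.1 kcal/mol makes -14.9 kcal/mol; at B3LYP-D3(BJ)/def2-SVP the calculation gives -13.9 kcal/mol; the two values lie 1.0 kcal/mol apart, inside the margin.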